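We begin at the reactant end of the path, with every bond as drawn on the left of the arrow. Keep both sides of the reaction in view: `CC(=O)[N-:6][N+:5](C)=[CH2:7].N#Cc1cccc([C:3]#[CH:8])c1>>CC(=O)[N:6]1[N:5](C)[CH2:7][CH:8]=[C:3]1c1cccc(C#N)c1`

Take the left-hand molecule, `[CH2:7]=[N+:5](C)[N-:6]C(C)=O`, and walk along its atoms with me. N6 carries the acetyl group and a formal negative charge. Its neighbour N5 carries a methyl group and a formal positive charge. N5 is joined by a double bond to C7, a methylene end. Now take the other molecule, `[CH:8]#[C:3]c1cccc(C#N)c1`. Its benzene ring carries a cyano group and an alkyne. C3 is the alkyne carbon joined to that ring, and C8 is the alkyne carbon that bears a hydrogen.

As drawn, from left to right, this step is a 1,3-dipolar cycloaddition of an azomethine imine to an alkyne.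

Now compare the two sides of the arrow and count with me. Two new bonds form: C7-C8 and N6-C3. The drawn product holds a five-membered ring that contains both nitrogen atoms. C7-N5 drops to a single bond. C8-C3 is drawn as a triple bond on the left and as a double bond on the right. The acetyl group stays on N6, the methyl group stays on N5, and C3 keeps the benzene ring with its cyano group.

You need two conventions for what comes next. For the energies, energies are given in electronic energy at B3LYP-D3(BJ)/def2-SVP in the gas phase and a barrier is counted from the complex of the two partners, unless something else is named. In the same way, bond orders are Wiberg bond orders in the IAO basis and charges are IAO charges.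

Put your finger on C7 and C8, and then on N6 and C3, at a point on the climb. Once 24% of the stretch of the path in which the bonds change lies behind, the electronic energy at B3LYP-D3(BJ)/def2-SVP in the gas phase has come to 8.1 kcal/mol above the complex of the two partners; C7-C8 measures 2.20 Å (bond order 0.29), N6-C3 measures 2.57 Å (0.14).

Where does the transition state lie? The transition state is reached at 27% of the stretch of the path in which the bonds change.

How high does the path stand at that transition state? The climb comes out as an 8.2 kcal/mol barrier in electronic energy above the complex of the two partners at B3LYP-D3(BJ)/def2-SVP in the gas phase. Beside it stands a 12.6 kcal/mol barrier in electronic energy above the complex of the two partners at ωB97M-V/def2-TZVP//B3LYP-D3(BJ)/def2-SVP in the gas phase.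

Is this transition state early or late? Early or late is judged here by the bond orders: on average the two forming bonds have come 24% of their way at the transition state (early under 40%, late over 60%), which makes it early; the place on the way, in per cent of the stretch, is a second measure.

Do C7-C8 and N6-C3 change together or one after the other? Along the path N6-C3 lags behind C7-C8. You can put a place on each of them: C7-C8 has made half of its change by 35% of the stretch of the path in which the bonds change, and N6-C3 has made half of its change by 69% of that stretch.

Now go on along the stretch, to a point near its close. Look at C7-C8 and N6-C3 there. Once 97% of the stretch of the path in which the bonds change lies behind, the electronic energy at B3LYP-D3(BJ)/def2-SVP in the gas phase has come to 39.2 kcal/mol below the complex of the two partners; C7-C8 measures 1.52 Å (bond order 0.99), N6-C3 measures 1.58 Å (0.93).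

The path goes on beyond the point at 97% of that stretch: the energy there is still 17.2 kcal/mol above the minimum at the product end of the path. For the whole step the calculation finds a reaction energy that comes to -56.4 kcal/mol in electronic energy between the minima at the two ends of the path at B3LYP-D3(BJ)/def2-SVP in the gas phase.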